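Question: the same substituted furan can close to a bicyclic valence isomer along two entries called path 1 and path 2; which of them has to climb the taller barrier?

Start with the reactant, `C[c:9]1[c:4](O)o[cH:7][c:5]1O`. It is a five-membered ring of four carbons and one oxygen. C4 and C7 are the two carbons bonded to the ring oxygen. C4 carries a hydroxyl group, C7 carries a hydrogen. C9 sits between C4 and C5 and bears the methyl group, and C5 bears the second hydroxyl group and is joined to C7.

In both paths C4-C7 forms across the ring. With the oxygen that already bridges these two carbons, a ring of three atoms closes, and the four carbons make up a four-membered ring fused to it. Path 2 is written `C[c:9]1[c:4](O)o[cH:7][c:5]1O>>C[C:9]1=[C:5](O)[CH:7]2O[C:4]21O` and ends in `CC1=C(O)C2OC12O`. Path 1 is written `C[c:9]1[c:4](O)o[cH:7][c:5]1O>>C[C:9]1=[C:5](O)[C@H:7]2O[C@:4]21O` and ends in `C[C:9]1=[C:5](O)[C@H:7]2O[C@@:4]12O`. The list of changing bonds is identical in the two entries. The written products differ in one respect only: path 1 gives stereodescriptors at C4 and C7, and path 2 leaves both centres open. The two paths are one and the same reaction, which gives both enantiomers, and any gap between their numbers comes only from the shapes of the structures computed, not from the hand or stereo marks drawn.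

What would one expect from the structures alone? The forecaster reasoned that the small fused skeleton could only be joined in a cis fashion, so that fixing one bridgehead would fix the other. The forecaster concluded that the only freedom left would be a choice between two mirror images, which should be equal in energy. The forecaster held that the product of path 2 should be the compound of path 1 or its mirror image, and that the same should apply to the transition states. The methyl and hydroxyl groups were expected to act alike on both paths. Any leftover gap, the forecaster thought, could come only from a different orientation of a hydroxyl hydrogen in two separate searches.

Now to the saddle points. For the progress of bonds, by bond order is meant the Wiberg bond order in the IAO basis, at B3LYP-D3(BJ)/def2-SVP. On that measure the two paths are about the same in the C4-C7 distance and the share of its change in bond order that C4-C7 has made, all at the transition state. As to where the saddle points lie along the way, the transition state is early in both paths.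

For the energies, what follows is electronic energy at ωB97M-V/def2-TZVP on geometries from B3LYP-D3(BJ)/def2-SVP in the gas phase wherever nothing else is named, with each barrier counted from the minimum at the reactant end of the path. For the gap the calculation finds that the barrier in electronic energy above the minimum at the reactant end of the path at ωB97M-V/def2-TZVP//B3LYP-D3(BJ)/def2-SVP in the gas phase of path 2 and that of path 1 lie 0.0 kcal/mol apart, which counts as about the same. On the two barriers, the blind forecast that the two barriers would come out about the same holds: the barrier in electronic energy above the minimum at the reactant end of the path at ωB97M-V/def2-TZVP//B3LYP-D3(BJ)/def2-SVP in the gas phase on path 1, 81.0 kcal/mol, and that on path 2, 81.0 kcal/mol, are about the same. At the level of the geometries themselves the calculation gives an 83.6 kcal/mol barrier in electronic energy above the minimum at the reactant end of the path at B3LYP-D3(BJ)/def2-SVP in the gas phase on path 2. Beside it stands an 83.6 kcal/mol barrier in electronic energy above the minimum at the reactant end of the path at B3LYP-D3(BJ)/def2-SVP in the gas phase on path 1. For the products the calculation finds that the reaction energy in electronic energy between the minima at the two ends of the path at ωB97M-V/def2-TZVP//B3LYP-D3(BJ)/def2-SVP in the gas phase on path 1, 56.0 kcal/mol, and that on path 2, 56.0 kcal/mol, are about the same. The answer to the question is that path 1 and path 2 are the same reaction, so there is no winner to name.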